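`C/[CH:7]=[CH:5]\CC#N.N#Cc1cccc([C:10](=[O:4])[O:3][OH:9])c1`

Three bonds have to be made, C7-O9, C5-O9 and H9-O4, and two have to be broken, O9-H9 and O9-O3, in this reaction: `C/[CH:7]=[CH:5]\CC#N.N#Cc1cccc([C:10](=[O:4])[O:3][OH:9])c1>>C[C@H:7]1[C@@H:5](CC#N)[O:9]1.N#Cc1cccc([C:10]([OH:4])=[O:3])c1`. As drawn, from left to right, this step is an epoxidation of an alkene by a peracid (the Prilezhaev reaction).

The alkene on the left is a five-carbon nitrile, `C/[CH:7]=[CH:5]\CC#N`. Its double bond joins C7 and C5, and each of these carbons carries one hydrogen. C7 also bears a methyl group, and C5 bears a methylene group that leads on to the cyano group. As drawn, the methyl and the methylene stand on the same side of the double bond. The other molecule on the left, `N#Cc1cccc([C:10](=[O:4])[O:3][OH:9])c1`, is a benzene ring with two groups meta to each other: a cyano group and the peracid group. In the peracid group, C10 is attached to the ring, has a double bond to O4 and a single bond to O3, and O3 continues through O9 to H9.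

Two molecules stand on the right. The epoxide, `C[C@@H:7]1[O:9][C@@H:5]1CC#N`, has O9 bridging C7 and C5, and C7-C5 drops to a single bond. Both of these carbons are drawn as defined stereocentres. The ring of this molecule is three-membered. The other product, `N#Cc1cccc([C:10](=[O:3])[OH:4])c1`, is a carboxylic acid on the benzene ring. H9 passes from O9 to O4. C10-O4 drops to a single bond, and O3-C10 rises to a double bond. In the acid, O3 is the carbonyl oxygen and O4 is the hydroxyl oxygen.

The energies are electronic, in the gas phase; by reaction energy is meant the difference between the separate, relaxed molecules of the two sides; both levels are run on one set of geometries, from B3LYP-D3(BJ)/def2-SVP. At B3LYP-D3(BJ)/def2-SVP this step's reaction energy is -51.8 kcal/mol; at ωB97M-V/def2-TZVP it is -53.7 kcal/mol; the shift is -1.9 kcal/mol. For this class (503 counted steps), the median shift is -2.0 kcal/mol, with eight of ten between -2.8 kcal/mol and -1.4 kcal/mol; this step, one of those counted, lies inside that span. On a further step of the class, the estimate of the reaction energy at ωB97M-V/def2-TZVP is the value at B3LYP-D3(BJ)/def2-SVP less 2.0 kcal/mol, usually to within 0.8 kcal/mol, as far as that span reaches from the median; what the margin covers is the shift's spread among the counted steps, not the error of either level. On this step: -51.8 kcal/mol less 2.0 kcal/mol gives -53.8 kcal/mol; the value computed at ωB97M-V/def2-TZVP is -53.7 kcal/mol; the difference, 0.1 kcal/mol, is inside the margin.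

How often such an estimate holds was counted on some computed cases of the class; for further cases it may hold less often.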